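`C[CH2:5][OH:9].C[C@@H](C1OCCO1)[CH:1]=[O:7]`

Start with what you can read off the drawing. You have two molecules in front of you. The first is ethanol: C5 carries a methyl group, the hydroxyl oxygen O9 and the hydrogen H5, and H9 is bonded to O9. The second is an aldehyde, with C1 double-bonded to O7. The carbon next to it bears a methyl group and a ring of five atoms, two of them oxygens. Here is the reaction as drawn: `C[CH2:5][OH:9].C[C@@H](C1OCCO1)[CH:1]=[O:7]>>C[CH:5]=[O:9].C[C@@H](C1OCCO1)[CH2:1][OH:7]`. As drawn, from left to right, this step is an uncatalysed transfer of two hydrogens from an alcohol to a carbonyl group.

Which bonds have to change? H5-C5 breaks and H5-C1 forms. O9-H9 breaks and H9-O7 forms. C5-O9 rises to a double bond, and C1-O7 drops to a single bond.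

What did a forecaster make of that from the structures alone? The forecaster reasoned that moving H5 between two carbons would be the heavy part with no metal present. It expected that transfer to set the barrier. The shift of H9 between two oxygens should be easy, so H9 should reach O7 before H5-C5 has come to its midpoint. The forecaster judged the exchange to be close to thermoneutral, so it expected a central transition state. The path should run in one stage through a single transition state. It guessed a value for the barrier on the same reasoning.

Now walk the path with the calculation. The setting, unless another is named: electronic energy, B3LYP-D3(BJ)/def2-SVP, the gas phase, with a barrier measured from the complex of the two partners. The bond orders are of Wiberg's kind, in the IAO basis.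

Where does the transition state lie? 49% of the stretch of the path in which the bonds change lies before the transition state. Take H5 and H9 there: once 49% of the stretch of the path in which the bonds change lies behind, the electronic energy at B3LYP-D3(BJ)/def2-SVP in the gas phase has come to 27.6 kcal/mol above the complex of the two partners; H5-C1 measures 1.34 Å (bond order 0.47), H9-O7 measures 1.21 Å (0.42), H5-C5 measures 1.34 Å (0.46), O9-H9 measures 1.17 Å (0.46). The blind forecast that the transition state would be central holds: judged by how far the bond changes have come at the transition state, 49% on average (under 40% early, over 60% late), the transition state is central; the per cent of the stretch says where it lies on the way, which is another measure.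

How high is that climb? In the calculation it is a 33.6 kcal/mol barrier above the complex of the two partners, in electronic energy at ωB97M-V/def2-TZVP//B3LYP-D3(BJ)/def2-SVP in the gas phase. The path's own figure is a 27.6 kcal/mol barrier above the complex of the two partners, in electronic energy at B3LYP-D3(BJ)/def2-SVP in the gas phase. The blind forecast of 35.0 kcal/mol for the barrier in electronic energy above the complex of the two partners at B3LYP-D3(BJ)/def2-SVP in the gas phase proved 7.4 kcal/mol too high.

Do the two breaking bonds change together or one after the other? Along the path H5-C5 and O9-H9 change together. As for the sequence of H9-O7 and H5-C5, the blind forecast that H9-O7 would change before H5-C5 along the path stays open: the calculation does not settle it. The forecast that the path would run in one stage holds: along the path the bonds change in one stage.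

Look once more at H5 and H9: once 98% of the stretch of the path in which the bonds change lies behind, the electronic energy at B3LYP-D3(BJ)/def2-SVP in the gas phase has come to 6.5 kcal/mol above the complex of the two partners; H5-C1 measures 1.10 Å (bond order 0.90), H9-O7 measures 0.97 Å (0.77), H5-C5 measures 1.95 Å (0.05), O9-H9 measures 1.65 Å (0.10). The path goes on beyond the point at 98% of that stretch: the energy there is still 8.9 kcal/mol above the minimum at the product end of the path. The calculation gives a reaction energy that comes to -2.4 kcal/mol between the minima at the two ends of the path, in electronic energy at B3LYP-D3(BJ)/def2-SVP in the gas phase.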